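The acetyl(methyl)amino member: `CC(=O)N(C)[C:7]1=[C:8](C(F)(F)F)[N:3](C)[C:4](=[O:9])[C:6]1=O>>CC(=O)N(C)[C:7](/[C:8](C(F)(F)F)=[N:3]/C)=[C:6]=O.[C-:4]#[O+:9]`

The ethoxycarbonyl member: `CCOC(=O)[C:7]1=[C:8](C(F)(F)F)[N:3](C)[C:4](=[O:9])[C:6]1=O>>CCOC(=O)[C:7](/[C:8](C(F)(F)F)=[N:3]/C)=[C:6]=O.[C-:4]#[O+:9]`

Each of the two reactions drawn here, read from left to right, is a loss of carbon monoxide from a pyrrole-2,3-dione to an imidoylketene.

What stays the same in both: the core is a five-membered ring. Going round it, the ring atoms are N3, C4, C6, C7 and C8. N3 carries a methyl group, C8 carries a trifluoromethyl group, and C4 and C6 are both carbonyl carbons, with O9 as the oxygen on C4. C7-C8 is the ring double bond.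

Two bonds break, the same two in both members: N3-C4 and C4-C6. That takes C4 out of the ring with O9 still attached, and the ring opens to a chain. No new bond forms between atoms that were unbonded in the reactant. Among the bonds already there, N3-C8 rises to a double bond, C6-C7 rises to a double bond, C7-C8 drops to a single bond, and C4-O9 rises to a triple bond.

Products, in both: carbon monoxide from C4 and O9, and an open-chain imidoylketene, with C6 and its oxygen at the ketene end and N3 and C8 forming the imine.

The one change between the members is the group on C7. The acetyl(methyl)amino member has a nitrogen bearing a methyl and an acetyl group attached there, and the ethoxycarbonyl member has an ester attached through its carbonyl carbon. C7 is bonded directly to C6, so the changed group sits on the atom next to C6, an atom that loses a bond.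

The two barriers have the same kind of zero: the reactant at its lowest located minimum; at 1.0 kcal/mol or less a gap counts as too close to call; every barrier below is an electronic energy in the gas phase; each structure is the one optimised at B3LYP-D3(BJ)/def2-SVP, whatever the level of its energy.

At B3LYP-D3(BJ)/def2-SVP, the acetyl(methyl)amino member has a barrier of 49.8 kcal/mol and the ethoxycarbonyl member one of 43.3 kcal/mol; the ethoxycarbonyl member's is the lower by 6.5 kcal/mol.

At ωB97M-V/def2-TZVP the barrier is 47.1 kcal/mol for the acetyl(methyl)amino member and 41.1 kcal/mol for the ethoxycarbonyl member: the two lie 6.0 kcal/mol apart, and the ethoxycarbonyl member has the lower barrier.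

Going from B3LYP-D3(BJ)/def2-SVP to ωB97M-V/def2-TZVP, the barrier of the acetyl(methyl)amino member moves by -2.7 kcal/mol, that of the ethoxycarbonyl member by -2.2 kcal/mol; with its sign, as the ethoxycarbonyl member's barrier less the acetyl(methyl)amino member's, the gap reads -6.5 kcal/mol and then -6.0 kcal/mol: a move of 0.5 kcal/mol.

Across 202 counted pairs of 139 reactions in this class, a barrier's move has a median size of 2.7 kcal/mol, a gap's move one of 0.5 kcal/mol, and eight of ten gaps move by no more than 1.0 kcal/mol; of the 139 pairs whose gap is called at B3LYP-D3(BJ)/def2-SVP, the order at ωB97M-V/def2-TZVP is the same in 118, the reverse in none and too close to call in 21; this pair is one of those counted.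

As for a further pair of this class, the gap at B3LYP-D3(BJ)/def2-SVP carries over to ωB97M-V/def2-TZVP as it is, within 1.0 kcal/mol in eight cases of ten; a single barrier is another matter: its median move, 2.7 kcal/mol, is at least twice the gap's, 0.5 kcal/mol; the 1.0 kcal/mol comes from the spread of the gaps' moves and says nothing of the error of either level.

This pair's gap moves by 0.5 kcal/mol, within the allowance of 1.0 kcal/mol; the pair's order holds: the ethoxycarbonyl member has the lower barrier at B3LYP-D3(BJ)/def2-SVP and at ωB97M-V/def2-TZVP.

How often such an estimate holds was counted on some computed cases of the class; for further cases it may hold less often.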